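Here is today's step: `F[C:8]F.CC[C:3](C(=O)OC)=[CH2:4]>>CC[C@:3]1(C(=O)OC)[C:8](F)(F)[CH2:4]1`. The forecaster reasoned at first sight that the two fluorine atoms on C8 would donate lone-pair density into its empty p orbital, and that this would raise the barrier. The step drawn here, read from left to right, is an addition of a singlet carbene to an alkene (cyclopropanation). Partner A is `F[C:8]F`, which bears C8, and partner B is `[CH2:4]=[C:3](CC)C(=O)OC`, which bears C3 and C4.

Read the drawing with me. C3 carries the ethyl group and the ester group, and C4 is the methylene end of the double bond. Two bonds form, C8-C4 and C8-C3, and C4-C3 drops to a single bond. The product carries a three-membered ring with both fluorine atoms on one carbon.

Now, what would somebody with only these structures make of all this? The forecaster judged that the ester group on C3 would leave the double bond electron-poor, and that this should further disfavor an attack by the carbene. It thought the ethyl group on C3 would partly compensate as a weak donor. The forecaster concluded that the step should face a genuine barrier, and that it would be no barrierless recombination.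

Where should the carbene land? The forecaster pictured its filled lone pair pointing toward C4, since it mistook that terminus for the more electron-rich end of the double bond, though the ester group in fact makes C4 the electrophilic end. The forecaster expected the C8-C4 distance to be the shorter one at the transition state. The C8-C3 distance should stay considerably longer, since the carbene should not yet have rotated into the symmetric ring geometry. And the overall look of that point? The forecaster inferred an early transition state because the bonds should still be long and the double bond should hardly be pyramidalized.

Now you can open the calculation. The level is ωB97M-V/def2-TZVP//B3LYP-D3(BJ)/def2-SVP in the gas phase and the energies are given in electronic energy, unless something else is named; a barrier is counted from the complex of the two partners. The path has a single stage. How high is the climb? It comes out as a barrier of 9.9 kcal/mol in electronic energy above the complex of the two partners at ωB97M-V/def2-TZVP//B3LYP-D3(BJ)/def2-SVP in the gas phase. The blind forecast of 14.0 kcal/mol for the barrier in electronic energy above the complex of the two partners at ωB97M-V/def2-TZVP//B3LYP-D3(BJ)/def2-SVP in the gas phase was 4.1 kcal/mol too high. For the whole step you get a -44.4 kcal/mol reaction energy in electronic energy between the minima at the two ends of the path at ωB97M-V/def2-TZVP//B3LYP-D3(BJ)/def2-SVP in the gas phase.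

Turn now to the geometry of the saddle point. Take the new bond to the methylene end: the optimised structure has C8-C4 at 2.03 Å at the transition state. The forecast of 2.15 Å for C8-C4 was 0.12 Å too long, which counts as a hit. Once the ring is closed, you find C8-C4 at 1.47 Å at the product end of the path.

And the other new bond, the one to the carbon with the ester group? The saddle point has C8-C3 at 2.59 Å at the transition state. The forecast of 2.60 Å for C8-C3 was 0.01 Å too long, which counts as a hit. In the closed ring you see C8-C3 at 1.51 Å at the product end of the path.

What are the electrons doing meanwhile? The charges are IAO charges and the bond orders are of Wiberg's kind, in the IAO basis, at B3LYP-D3(BJ)/def2-SVP. Look at the two partners as wholes. Partner A has taken up 0.09 e of charge at the transition state, and partner B has given up 0.09 e of charge at the transition state. On the atoms themselves you find C8 with a charge of 0.34 e at the reactant end of the path and C8 with a charge of 0.34 e at the transition state. Next to these stand C4 with a charge of -0.26 e at the reactant end of the path and C4 with a charge of -0.23 e at the transition state.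

How far have the bonds come? The saddle point shows a C8-C4 bond order of 0.41, a C8-C3 bond order of 0.28 and a C4-C3 bond order of 1.49. Put those on a scale from one end of the path to the other. C8-C4 stands at 40% of its change in bond order, and C8-C3 stands at 29% of its change in bond order. The two forming bonds have made 34% of their change in bond order on average. So what kind of transition state do you have on the board? The blind forecast that the transition state would be early holds: this is an early transition state.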